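`C=C[C:2]#[N+:3][O-:8].C/[N:5]=[CH:1]/CC(F)F`

A vinyl group sits on C2 and a methyl group on N5 in the reaction as drawn, `C=C[C:2]#[N+:3][O-:8].C/[N:5]=[CH:1]/CC(F)F>>C=C[C:2]1=[N:3][O:8][C@H:1](CC(F)F)[N:5]1C`. The step drawn here, read from left to right, is a 1,3-dipolar cycloaddition of a nitrile oxide to an imine. In `C=C[C:2]#[N+:3][O-:8]`, C2 is triple-bonded to N3, and N3, with a formal positive charge, carries O8, with a formal negative charge. In `C/[N:5]=[CH:1]/CC(F)F`, N5 is double-bonded to C1, and C1 bears one hydrogen and a difluoroethyl group, a methylene attached to a carbon with two fluorines. Two bonds form: C2-N5 joins the nitrile carbon to the imine nitrogen, and O8-C1 joins the oxygen to the imine carbon. N5-C1 drops to a single bond, and C2-N3 is drawn double in `C=C[C:2]1=[N:3][O:8][C@H:1](CC(F)F)[N:5]1C`. At the saddle point the reacting atoms form a ring of five atoms. Neither N3 nor O8 bears a formal charge in the drawn product, where N5 is bonded to three carbons and C1 is drawn with a defined configuration. The level is B3LYP-D3(BJ)/def2-SVP throughout, and the kind of energy is electronic; every structure stays as optimised in the gas phase; a solvent model changes the energy alone; every barrier is taken from the separated molecules. This step's barrier stands at 2.7 kcal/mol in the gas phase and at 4.0 kcal/mol in a conductor-like polarizable continuum model of toluene; that makes a shift of +1.3 kcal/mol. Taking the 73 counted steps of the class together, the shifts centre on a median of +1.1 kcal/mol, with eight of ten inside +0.4 kcal/mol to +1.7 kcal/mol; this step, itself counted, lies within that span. If a further step of this class is in question, the barrier in the conductor-like model of toluene is estimated as the one in the gas phase plus 1.1 kcal/mol; the margin that goes with the estimate is 0.7 kcal/mol (so far does the span reach from its median); the margin tells how well the one medium's barrier can stand in for the other's, nothing on the continuum model's accuracy; the margin of this class is larger than half of its median shift (0.7 kcal/mol against 1.1 kcal/mol): in eight of ten counted steps the barrier shifts the same way, by +0.4 kcal/mol at one end and +1.7 kcal/mol at the other. Worked through for this step, 2.7 kcal/mol plus 1.1 kcal/mol equals 3.8 kcal/mol, beside 4.0 kcal/mol computed in the conductor-like model of toluene; the gap, 0.2 kcal/mol, lies inside the margin; with nothing added the gap would be 1.3 kcal/mol.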